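A: The ring in which the bonds change holds six reacting atoms at the saddle point, in a boat, and it belongs to this reaction: `CCC[C@H:6]([CH2:1][CH:8]=[CH2:2])[CH:7]=[CH2:5]>>CCC/[CH:6]=[CH:7]/[CH2:5][CH2:2][CH:8]=[CH2:1]`.

B: Walk through the reactant. What is attached to C6?

A: C6 is the stereocentre. It carries a hydrogen, a propyl chain, the allyl arm through C1 and the vinyl group through C7.

B: And where are the two double bonds?

A: One lies between C8 and C2, the other between C7 and C5. C1 links C8 to C6, so the chain C2, C8, C1, C6, C7, C5 runs unbroken from one terminal methylene to the other.

B: Which atoms can meet, then?

A: The two ends of that chain, C2 and C5. C2-C5 forms. Then C1-C6 breaks, and that bond lies in the middle of the chain.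

B: What happens to the two double bonds?

A: C2-C8 drops to a single bond and C7-C5 drops to a single bond. C8-C1 rises to a double bond and C6-C7 rises to a double bond.

B: What does the product look like?

A: C6 and C7 are the two carbons of an internal trans double bond, with the propyl chain on C6, and C1 is a terminal methylene on C8. C6 is no longer a stereocentre.

B: How high is the boat?

A: No structure was relaxed in a solvent: each number there rests on single points at the gas-phase geometries and is set against the gas phase; energies are electronic, at B3LYP-D3(BJ)/def2-SVP, the barrier counted from the minimum at the reactant end of the path; 0.5 kcal/mol or less counts as about the same. Computed for this step, the boat has a barrier of 38.9 kcal/mol in the gas phase.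

B: Acetonitrile lowers the barrier by 0.2 kcal/mol in the conductor-like model and lowers it by 0.6 kcal/mol in SMD: the first counts as about the same as in the gas phase.

A: Toluene lowers the barrier by 0.1 kcal/mol in the conductor-like model and lowers it by 0.5 kcal/mol in SMD: both count as about the same as in the gas phase.

B: Between the two solvents in the conductor-like model the barrier differs by 0.1 kcal/mol, which counts as about the same.

A: Charges are IAO charges.

B: The labelled atoms are the six chain carbons C1, C8, C2, C5, C7 and C6 of the reactant as drawn, and at them C2-C5 forms, C1-C6 breaks, C8-C1 and C6-C7 rise to double bonds, and C2-C8 and C7-C5 drop to single bonds.

A: At the transition state the labelled atoms bear about as much charge, signs aside, as at the reactant end of the path.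

B: Take 100 steps computed alike whose labelled atoms bear about as much charge, signs aside, at the transition state: acetonitrile in the conductor-like model lowers the barrier in 51 of them, leaves it about the same in 33 and raises it in 16; this step is among the 33 with about the same barrier; in SMD acetonitrile lowers this step's barrier. With the geometries unchanged, a better level, ωB97M-V/def2-TZVP, gives this step a gas-phase barrier of 46.6 kcal/mol.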